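The bonds to make and break, read from `Cl[C:5]#[CH:9].C[BH:1]C>>C[B:1](C)[C:5](Cl)=[CH2:9]`, are C5-B1 and C9-H1 on the making side and B1-H1 on the breaking side. As drawn, from left to right, this step is a hydroboration of an alkyne by a free monomeric borane, boron and hydrogen adding to one side over four centres. On the left stands chloroacetylene, `[CH:9]#[C:5]Cl`, a two-carbon alkyne: C5 bears the chlorine atom and C9 bears one hydrogen. Its partner is dimethylborane, `C[BH:1]C`, drawn as a single molecule: B1 bears two methyl groups and the hydrogen H1. On the right stands one molecule, `[CH2:9]=[C:5](Cl)[B:1](C)C`, a vinylborane. C5-C9, a triple bond in the alkyne, drops to a double bond here. C5 carries the chlorine atom and the boron atom on the same carbon, while C9 is a methylene end with two hydrogens, the former H1 and the one it brought along. B1 has three carbon neighbours in this product: the two methyl carbons and C5. By reaction energy is meant the difference between the separate, relaxed molecules of the two sides; one set of geometries, optimised at B3LYP-D3(BJ)/def2-SVP, serves both levels; all energies are electronic energies in the gas phase. For this step the calculation gives a reaction energy of -63.7 kcal/mol at B3LYP-D3(BJ)/def2-SVP and of -60.7 kcal/mol at ωB97M-V/def2-TZVP: a shift of +3.0 kcal/mol. Within the class, over 104 counted steps, the median shift is +3.6 kcal/mol, with eight of ten between +2.8 kcal/mol and +4.4 kcal/mol; this step, one of those counted, lies inside that span. On a further step of the class, the reaction energy at ωB97M-V/def2-TZVP is estimated as the one at B3LYP-D3(BJ)/def2-SVP plus 3.6 kcal/mol, give or take 0.8 kcal/mol, that span's farthest reach from its median; the margin tells how well the one level can stand in for the other in this class, not how accurate either is. On this step: -63.7 kcal/mol plus 3.6 kcal/mol gives -60.1 kcal/mol, against -60.7 kcal/mol at ωB97M-V/def2-TZVP; 0.6 kcal/mol apart, inside the margin.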